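Which bonds change in `CC(=O)OCc1cccc(-[n:7]2[n:3][c:5](C)[o:6][c:4]2=O)c1>>CC(=O)OCc1cccc([N-:7][N+:3]#[C:5]C)c1.O=[C:4]=[O:6]`, and how high is the barrier to that change?

Two bonds have to break, C5-O6 and N7-C4, and every other change lies in bonds already there. As drawn, from left to right, this step is a loss of carbon dioxide from a 1,3,4-oxadiazol-2(3H)-one to a nitrile imine. Let us go through the reactant slowly, atom by atom. Its five-membered ring holds N7, N3, C5, O6 and C4, joined in that order and closed by the bond from C4 back to N7. C4 stands between O6 and N7 and carries an exocyclic carbonyl oxygen. C5 stands between N3 and O6 and carries a methyl group. N3 bears no substituent; its two ring neighbours are N7 and C5. N7 bears a benzene ring, and that benzene ring carries, meta to N7, a methylene group bonded to the oxygen of an acetate ester. The benzene ring, the methylene group and the acetate ester lie outside the reacting atoms, and they are drawn the same on both sides of the arrow.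

Now take the two breaking bonds away. The ring is open, and it comes apart into two molecules. One is carbon dioxide, `O=[C:4]=[O:6]`: C4 now bears O6 and the former carbonyl oxygen, and C4-O6 rises to a double bond. The other is `C[C:5]#[N+:3][N-:7]c1cccc(COC(C)=O)c1`: C5 keeps its methyl group, C5-N3 is now drawn as a triple bond, N3 carries a formal positive charge, and N7, with its benzene ring, carries a formal negative charge.

Barriers from the reactant at its lowest located minimum, in electronic energy, in the gas phase, on geometries optimised at B3LYP-D3(BJ)/def2-SVP. Between M06-2X/def2-TZVP and ωB97M-V/def2-TZVP this step's barrier moves by +0.5 kcal/mol: from 58.4 kcal/mol to 58.9 kcal/mol. Among the 35 steps of its class computed alike the median move is +0.7 kcal/mol; between +0.5 kcal/mol and +1.4 kcal/mol lie eight of ten: this step lies at the lower edge of that span. Add the class's median to a barrier at M06-2X/def2-TZVP: in eight of ten or more of these steps the sum lay within 0.7 kcal/mol of the barrier at ωB97M-V/def2-TZVP; on a next step of the class allow for as much. Held against this step: the sum, 59.1 kcal/mol, lies 0.2 kcal/mol from the barrier at ωB97M-V/def2-TZVP, 58.9 kcal/mol: inside the allowance.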